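`Fc1cccc([C:7]([C:8]2=[C:2]([CH3:5])CCC2)=[O:3])c1>>Fc1cccc(/[C:7](=[C:8]2\CCC[C:2]2=[CH2:5])[OH:3])c1`

`CCC[C:7](=[O:3])[C:8]1=[C:2]([CH3:5])CCC1>>CCC/[C:7]([OH:3])=[C:8]1\CCC[C:2]1=[CH2:5]`

The two reactions shown share their class: either one, taken from left to right as drawn, is a [1,5] sigmatropic shift of hydrogen from a methyl group, cis to the carbonyl group, to the oxygen of an enone or enal, giving a dienol.

The single change between the two structures is the group on C7: the 3-fluorophenyl member carries a 3-fluorophenyl group there, and the propyl member carries a propyl group. On the left-hand side of each reaction stands an enone. Its five-membered ring contains the C2-C8 double bond; C2 bears the methyl carbon C5, and C8 bears the carbonyl carbon C7, which is double-bonded to O3. On the right-hand side stands a dienol, with a hydroxyl group on C7 and a methylene end at C5. For both members, H5-O3 is the new bond on the right-hand side, and H5-C5 is lost. C5-C2 rises to a double bond, and so does C8-C7. C2-C8 drops to a single bond, and C7-O3 drops to a single bond. On both sides the changed group stands on C7, itself an atom whose bonds change. The carbon through which the group is attached lies next to that atom, and none of its own bonds changes. The propyl group is joined to C7 through its end carbon. The fluorine of the 3-fluorophenyl member stands two ring bonds away from the ring carbon joined to C7.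

One definition serves both members: right-hand side less left-hand side, taken between the reactant and the product, each at its lowest located minimum; a difference of 1.0 kcal/mol or less is too close to call; above that, the lower reaction energy is the more negative or less positive one; neither the level nor the medium changes: each number is a reaction energy at B3LYP-D3(BJ)/def2-SVP in the gas phase; the four numbers rest on the structures optimised at B3LYP-D3(BJ)/def2-SVP, on which the harmonic frequencies are computed at the same level; the conditions behind a free energy are an ideal gas at 1 atm for each molecule, and 298.15 K.

For the reaction energy in electronic energy the calculation returns 12.1 kcal/mol for the 3-fluorophenyl member and 14.2 kcal/mol for the propyl member; the 3-fluorophenyl member's reaction energy is the lower of the two, by 2.1 kcal/mol.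

In free energy the 3-fluorophenyl member shows a reaction energy of 13.5 kcal/mol, the propyl member one of 15.5 kcal/mol; the 3-fluorophenyl member's reaction energy is the lower of the two, by 2.0 kcal/mol.

The difference, the propyl member's reaction energy less the 3-fluorophenyl member's, is itself a reaction energy: that of a formal exchange, the propyl member's reaction run forwards and the 3-fluorophenyl member's run backwards.

The 3-fluorophenyl member's reaction energy shifts by +1.4 kcal/mol between electronic energy and free energy; the propyl member's shifts by +1.3 kcal/mol; the difference was +2.1 kcal/mol and becomes +2.0 kcal/mol: a change of 0.1 kcal/mol.

For this class the count runs over 148 pairs, which draw on 120 reactions: a pair's difference changes by a median of 0.3 kcal/mol, against 1.3 kcal/mol for a reaction energy alone, both as sizes; in eight pairs out of ten the change is 0.5 kcal/mol or less; a lower member is named in electronic energy in 89 pairs; in free energy that member stays lower in 77, gives way in none, and the call is too close in 12; this pair was itself counted for the class.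

For one more pair from the class, the difference in electronic energy serves as the estimate in free energy, to within 0.5 kcal/mol eight times out of ten; the lower member stays the lower in 77 of 89 pairs that can be ranked; one reaction energy alone shifts by 1.3 kcal/mol in the median, at least double the 0.3 kcal/mol of a difference; what is measured is the change of the kind of energy, not the error of the harmonic treatment.

The rule, applied to this pair, misses by 0.1 kcal/mol, within the 0.5 kcal/mol allowed; and the 3-fluorophenyl member keeps the lower reaction energy from electronic energy to free energy.

How often such an estimate holds was counted on some computed cases of the class; for further cases it may hold less often.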